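Reading the drawing `CC(=O)OC[C:1]1=[CH:7][O:8][C:5]1(C)C>>CC(=O)OC[C:1]([CH:7]=[O:8])=[C:5](C)C` from the left, C5 carries two methyl groups, C1 carries a methylene group bonded to the oxygen of an acetate ester, and C7 carries one hydrogen. As drawn, from left to right, this step is a four-electron ring opening of a 2H-oxete. The ring of the reactant has four atoms: C1, C7, O8 and C5, with a double bond between C1 and C7. O8 is bonded to C7 on one side and to C5 on the other, and C5 bears no hydrogen. O8-C5 breaks, which opens the ring and leaves an open chain in the product. O8-C7 rises to a double bond, and C7 with its hydrogen becomes an aldehyde group on C1. C7-C1 drops to a single bond. C1-C5 rises to a double bond. In the product C1 bears the aldehyde group and the methylene of the ester arm, and C5 at the other end of that double bond bears the two methyl groups. Nothing was optimised in a solvent model: the gas-phase geometries are kept, and the energy in such a model is computed on them as they are; as its zero a barrier has the reactant at its lowest located minimum; the level is B3LYP-D3(BJ)/def2-SVP throughout, and the kind of energy is electronic. The barrier of this step is 22.2 kcal/mol in the gas phase, 21.3 kcal/mol in a conductor-like polarizable continuum model of toluene; that makes a shift of -0.9 kcal/mol. In the class as counted, 318 steps, the median of the shifts is -0.9 kcal/mol, and -1.3 kcal/mol to -0.4 kcal/mol is the span of eight in ten; this step is one of the counted; it lies within that span. When a further step of the class is taken up, the barrier in the conductor-like model of toluene is estimated as the one in the gas phase less 0.9 kcal/mol, in most cases within 0.5 kcal/mol, the farthest that the span runs from its median; the margin takes up the spread of the shift: how near a continuum model comes to a real solvent is another matter; more than half of the median shift is margin here (0.5 kcal/mol of 0.9 kcal/mol): the direction carries to a further step, the size much less so. Put to this step, the rule gives 22.2 kcal/mol less 0.9 kcal/mol, or 21.3 kcal/mol: to the tenth the barrier computed in the conductor-like model of toluene; had nothing been taken off, 0.9 kcal/mol would lie between the two.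

How often such an estimate holds was counted on some computed cases of the class; for further cases it may hold less often.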